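Exam question: for the step `C1CC([n:8]2[n:1][n:7][cH:6][n:2]2)C1>>C1CC([N-:8][N+:2]#[CH:6])C1.[N:7]#[N:1]`, which bonds change, in what sequence, and how high is the barrier?

The substituent is a cyclobutyl group, a ring of four carbon atoms, and it sits on N8. The neighbours of N8 in the tetrazole are N1 and N2, while C6 bears the one hydrogen and stands between N7 and N2. The tetrazole ring has five atoms. C6-N7 and N8-N1 break, so N1 and N7 leave the ring as a pair. The drawn products show N1 and N7 joined by a triple bond and N2 joined to C6 by a triple bond. In the second product N2 carries the positive formal charge, and N8, still bonded to the cyclobutyl group, carries the negative one. As drawn, from left to right, this step is a loss of dinitrogen from a 2-substituted tetrazole to a nitrile imine.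

The forecaster argued that the price of the step would come from giving up the stabilisation of the ring and from stretching two bonds at once. It reasoned that the cyclobutyl group should not lower this cost much, since a simple alkyl group should neither stabilise the nitrile imine nor weaken the ring. The forecaster reasoned that trading the ring for a high-energy nitrile imine would make the step cost energy, and it concluded that the transition state should lie late. The forecaster judged N8-N1 to be the weaker of the two ring bonds, and it expected that bond to stretch first. C6-N7 should lag behind in the same motion. The forecaster pictured a single event with no intermediate and no second stage.

Now to the calculation. The level is B3LYP-D3(BJ)/def2-SVP in the gas phase, the energies are given in electronic energy and a barrier is counted from the minimum at the reactant end of the path, unless something else is named. Bond orders are Wiberg bond orders in the IAO basis and charges are IAO charges.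

Take C6-N7 and N8-N1 as the bonds to watch: 1% into the stretch of the path in which the bonds change, the electronic energy at B3LYP-D3(BJ)/def2-SVP in the gas phase stands at 10.2 kcal/mol above the minimum at the reactant end of the path; C6-N7 is 1.36 Å long (bond order 1.34), N8-N1 is 1.43 Å long (1.19). Staying with C6-N7 and N8-N1, 49% into that stretch the energy stands at 39.3 kcal/mol; C6-N7 is 1.50 Å long (bond order 0.97), N8-N1 is 2.13 Å long (0.48). At 49% of that stretch the path is not yet at its end: the energy there lies 15.0 kcal/mol above the minimum at the product end of the path. The calculation gives a reaction energy of 24.3 kcal/mol in electronic energy between the minima at the two ends of the path at B3LYP-D3(BJ)/def2-SVP in the gas phase.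

Where does the transition state lie? The transition state lies at 64% of the stretch of the path in which the bonds change. The blind forecast that the transition state would be late holds: at the transition state the two breaking bonds stand, on average, at 70% of their change in bond order; under 40% counts as early and over 60% as late, so it is late; the per cent of the stretch measures something else, the place on the way.

How high is the barrier? The computed climb comes out as a 53.0 kcal/mol barrier in electronic energy above the minimum at the reactant end of the path at ωB97M-V/def2-TZVP//B3LYP-D3(BJ)/def2-SVP in the gas phase. For the path itself, the figure is a 46.0 kcal/mol barrier in electronic energy above the minimum at the reactant end of the path at B3LYP-D3(BJ)/def2-SVP in the gas phase. The blind forecast of 38.0 kcal/mol for the barrier in electronic energy above the minimum at the reactant end of the path at B3LYP-D3(BJ)/def2-SVP in the gas phase lies 8.0 kcal/mol under the calculated value.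

Do N8-N1 and C6-N7 change together or one after the other? The blind forecast that N8-N1 would change before C6-N7 along the path holds: along the path N8-N1 changes before C6-N7. N8-N1 reaches half of its change at 33% of the stretch of the path in which the bonds change, and C6-N7 reaches half of its change at 58% of that stretch.

As to the form of the path, the blind forecast that the path would run in one stage holds: the path runs in one stage.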